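`CC(=O)[C:1]#[N+:9][O-:3].C[C:8]#[C:6]C=O`

An acetyl group sits on C1, the carbon end of the nitrile oxide `CC(=O)[C:1]#[N+:9][O-:3]`, whose N9 carries a formal positive charge and whose O3 carries a formal negative charge. The alkyne `C[C:8]#[C:6]C=O` has a methyl group on C8 and a formyl group on C6, the two carbons of its triple bond. With labels on the reacting atoms, the step is drawn as `CC(=O)[C:1]#[N+:9][O-:3].C[C:8]#[C:6]C=O>>CC(=O)[c:1]1[n:9][o:3][c:8](C)[c:6]1C=O`. The step drawn here, read from left to right, is a 1,3-dipolar cycloaddition of a nitrile oxide to an alkyne. The left side holds two separate open-chain molecules, and the right side holds one molecule, `CC(=O)[c:1]1[n:9][o:3][c:8](C)[c:6]1C=O`, with a five-membered ring made up of C1, N9, O3, C8 and C6. Two bonds are new on the product side. C1-C6 forms between the carbon bearing the acetyl group and the carbon bearing the formyl group. O3-C8 forms between the oxygen of the nitrile oxide and the carbon bearing the methyl group. Each molecule of the left side is drawn with a triple bond, and the product is drawn with none. The formal charges on N9 and O3 belong to the left side alone, and the product is drawn as a neutral molecule. The class is one in which two molecules become one; the level is B3LYP-D3(BJ)/def2-SVP in the gas phase, for geometries and harmonic frequencies too; both reaction energies are taken between the separate, relaxed molecules of the two sides, the reactant side's energy being taken off the product side's. In electronic energy the reaction energy is -88.5 kcal/mol, with zero-point energy -83.7 kcal/mol: this step's correction comes to +4.8 kcal/mol. Joining two molecules into one turns part of their free motion into vibrations; each vibration holds zero-point energy even at absolute zero, and the product side carries more of that energy. For the 22,029 computed steps of whatever class in which two molecules become one, the largest with 28 non-hydrogen atoms, the middle one of the corrections is +4.5 kcal/mol; four in five stay between +3.4 kcal/mol and +5.6 kcal/mol; a step of an unknown class can go by this: add 4.5 kcal/mol to its electronic reaction energy, give or take 1.1 kcal/mol. That margin comes from the classes counted, most of them cycloadditions, and holds less often outside them. In this class by itself 231 steps are counted: a median correction of +4.7 kcal/mol, with four in five from +3.9 kcal/mol to +5.1 kcal/mol; this step lies inside that range. On a further step of the class the estimate of the reaction energy with zero-point energy is its electronic reaction energy plus 4.7 kcal/mol, give or take 0.8 kcal/mol, that range's farthest reach from its median; it is the correction's spread that the margin measures: how accurate the reaction energy is at this level is another matter. This step by the coarser rule: -84.0 kcal/mol, against -83.7 kcal/mol from the calculation, a gap of 0.3 kcal/mol, inside that rule's margin of 1.1 kcal/mol. The class's rule, worked likewise: -88.5 kcal/mol plus 4.7 kcal/mol gives -83.8 kcal/mol, 0.1 kcal/mol from the computed -83.7 kcal/mol, inside the class's margin of 0.8 kcal/mol; of the two the class's rule lands nearer.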